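Student: When somebody quotes the barrier of this rearrangement, which number do they mean?

Tutor: Start with the structures. The reactant `CCC/[CH:5]=[CH:9]/[CH2:1][O:3][C:8](C)=[CH2:6]` is an ether: O3 links the methylene C1 to C8. C8 carries a methyl group and a double bond to the terminal methylene C6. C1 is joined to C9, and C9 is doubly bonded to C5, which bears a propyl group. In the product `CCC[C@H:5]([CH2:6][C:8](C)=[O:3])[CH:9]=[CH2:1]` C6-C5 is a new bond and O3-C1 is lost. C8-O3 rises to a double bond, as does C1-C9. C6-C8 drops to a single bond, and so does C9-C5. At the transition state the reacting atoms make a ring of six atoms, a chair.

From the structures alone, a forecaster expected a thermal shift of a neutral ether without any charges being created. The forecaster reasoned that the methyl group on C8 would steady the developing carbonyl group and would take something off the barrier. It reasoned that the propyl group on C5 would cost only a small amount. For the reaction energy, the forecaster argued that trading a carbon-carbon double bond for a stronger carbon-oxygen double bond should drive the step, and that the move to a terminal alkene would take a small amount back.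

Now a convention is needed: unless something else is named, an energy here is an electronic energy at ωB97M-V/def2-TZVP on geometries from B3LYP-D3(BJ)/def2-SVP in the gas phase, and a barrier is counted from the reactant at its lowest located minimum. By that count the saddle point stands for a 32.1 kcal/mol barrier in electronic energy above the reactant at its lowest located minimum at ωB97M-V/def2-TZVP//B3LYP-D3(BJ)/def2-SVP in the gas phase. On that height, the blind forecast of 27.0 kcal/mol for the barrier in electronic energy above the reactant at its lowest located minimum at ωB97M-V/def2-TZVP//B3LYP-D3(BJ)/def2-SVP in the gas phase was 5.1 kcal/mol too low. The blind forecast of -20.0 kcal/mol for the reaction energy in electronic energy between the separate, relaxed molecules of the two sides at ωB97M-V/def2-TZVP//B3LYP-D3(BJ)/def2-SVP in the gas phase was 1.3 kcal/mol too low, which counts as a hit.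

The starting point of the count is the next thing to vary. Following the path back from the saddle point leaves a 28.5 kcal/mol barrier in electronic energy above the minimum at the reactant end of the path at ωB97M-V/def2-TZVP//B3LYP-D3(BJ)/def2-SVP in the gas phase.

Then comes the level of theory: keeping the structures of the saddle point and of the minima on both sides as B3LYP-D3(BJ)/def2-SVP gave them, the barrier in electronic energy above the reactant at its lowest located minimum in the gas phase is 27.4 kcal/mol at B3LYP-D3(BJ)/def2-SVP, 25.2 kcal/mol at B3LYP-D3(BJ)/6-31G(d), 30.3 kcal/mol at PBE0-D3(BJ)/def2-SVP and 32.1 kcal/mol at ωB97M-V/def2-TZVP. Against the level of the geometry, in electronic energy in the gas phase, the change from B3LYP-D3(BJ)/def2-SVP to B3LYP-D3(BJ)/6-31G(d)//B3LYP-D3(BJ)/def2-SVP lowers the barrier, counted from the reactant at its lowest located minimum, by 2.1 kcal/mol. With the other functional, in electronic energy in the gas phase, the change from B3LYP-D3(BJ)/def2-SVP to PBE0-D3(BJ)/def2-SVP//B3LYP-D3(BJ)/def2-SVP raises the barrier, counted from the reactant at its lowest located minimum, by 2.9 kcal/mol.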